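`CO[C:5]1=[CH:6][CH:7]=[CH:1][C@@H:9]1[SiH3:3]>>CO[C@@:5]1([SiH3:3])[CH:6]=[CH:7][CH:1]=[CH:9]1`

`CCC(=O)[C:5]1=[CH:6][CH:7]=[CH:1][C@H:9]1[SiH3:3]>>CCC(=O)[C@:5]1([SiH3:3])[CH:6]=[CH:7][CH:1]=[CH:9]1`

Read from left to right, both reactions drawn here are of one class: each is a [1,5]-sigmatropic shift of a silyl group around a cyclopentadiene ring.

What stays the same in both reactions is the cyclopentadiene ring of five carbons and the silyl group on it. In each starting molecule the ring runs C5, C6, C7, C1, C9 and back to C5, with the double bonds at C5-C6 and C7-C1. C9 is the saturated ring carbon: it holds the silyl group, through silicon Si3, and one hydrogen. In the methoxy member and the propanoyl member alike, Si3-C5 forms and Si3-C9 breaks in the same step, which takes the silyl group from C9 to its ring neighbour C5. The drawn ring bonds change with it: C5-C6 and C7-C1 each drop to a single bond, while C6-C7 and C9-C1 each rise to a double bond. The one group that differs sits directly on C5, an atom that gains a bond to silicon: a methoxy group in the methoxy member, and in the propanoyl member a propanoyl group, attached through its carbonyl carbon. Each product is again a cyclopentadiene, with C5 now the saturated ring carbon, holding the silyl group and the methoxy or propanoyl group on the same atom.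

Electronic energy and the gas phase apply to every barrier here; one set of geometries, from B3LYP-D3(BJ)/def2-SVP, serves both levels; no lower barrier is named where the two lie within 1.0 kcal/mol; the two barriers have the same kind of zero: the reactant at its lowest located minimum.

At B3LYP-D3(BJ)/def2-SVP one finds a barrier of 20.9 kcal/mol for the methoxy member and of 16.8 kcal/mol for the propanoyl member; between the two lies a gap of 4.1 kcal/mol, the propanoyl member being the lower.

For the methoxy member the barrier at B3LYP-D3(BJ)/def2-TZVP is 20.3 kcal/mol, for the propanoyl member it is 16.1 kcal/mol: the propanoyl member has the lower barrier, by 4.2 kcal/mol.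

Going from B3LYP-D3(BJ)/def2-SVP to B3LYP-D3(BJ)/def2-TZVP, the barrier of the methoxy member moves by -0.6 kcal/mol, that of the propanoyl member by -0.7 kcal/mol: the gap (the propanoyl member's barrier less the methoxy member's) goes from -4.1 kcal/mol to -4.2 kcal/mol and so moves by 0.1 kcal/mol.

Among 132 counted pairs that 107 reactions of the class form, the same change of level moves a barrier by 0.4 kcal/mol in the median and a pair's gap by 0.3 kcal/mol, sizes without sign; eight of ten gaps move by 0.6 kcal/mol or less; of the 98 pairs whose gap is called at B3LYP-D3(BJ)/def2-SVP, the order at B3LYP-D3(BJ)/def2-TZVP is the same in 93, the reverse in none and too close to call in 5; this pair is one of those counted.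

When a further pair of the class is taken up, the gap at B3LYP-D3(BJ)/def2-TZVP is estimated as the gap at B3LYP-D3(BJ)/def2-SVP, plus or minus 0.6 kcal/mol in eight cases of ten; against a gap's 0.3 kcal/mol, a barrier's own median move is 0.4 kcal/mol: more, but not twice as much; these numbers leave aside how near either level comes to the truth.

Here the gap moves by 0.1 kcal/mol, which is within the allowance of 0.6 kcal/mol; and the order stands: the lower barrier is the propanoyl member's at B3LYP-D3(BJ)/def2-SVP and at B3LYP-D3(BJ)/def2-TZVP.

How often such an estimate holds was counted on some computed cases of the class; for further cases it may hold less often.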